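What does "the barrier" mean for the step `C[C:5]#[N+:1][CH2-:7].CC[C:4](C1CC1)=[O:9]>>CC[C@:4]1(C2CC2)[C:5](C)=[N:1][CH2:7][O:9]1`, and which numbers can stand for it?

Two bonds form, C5-C4 and C7-O9, and no drawn bond breaks. C4-O9 drops to a single bond. The carbon-nitrogen triple bond at C5 is drawn as a double bond in the product. C4 carries the ethyl group and the cyclopropyl group, and O9 is its carbonyl oxygen. C7 is the methylene end, with a formal negative charge, bonded to N1, which bears a formal positive charge. The product carries neither charge and holds a five-membered ring. The step drawn here, read from left to right, is a 1,3-dipolar cycloaddition of a nitrile ylide to a carbonyl group.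

One saddle point lies between these two ends, and its height is the open matter. How high does it stand? In which kind of energy is that height read, and from which zero is it counted?

By convention here, unless something else is named, barriers are counted from the separated molecules and given in electronic energy, in the gas phase, at ωB97M-V/def2-TZVP//B3LYP-D3(BJ)/def2-SVP. The calculation then gives the step a barrier of 4.2 kcal/mol in electronic energy above the separated molecules at ωB97M-V/def2-TZVP//B3LYP-D3(BJ)/def2-SVP in the gas phase.

What changes when the bare electronic energy gives way to the next kind? Zero-point energy enters, and the step has a barrier of 5.6 kcal/mol in electronic energy with zero-point energy above the separated molecules at ωB97M-V/def2-TZVP//B3LYP-D3(BJ)/def2-SVP in the gas phase. As a shift, at B3LYP-D3(BJ)/def2-SVP in the gas phase, electronic energy with zero-point energy in place of electronic energy raises the barrier, counted from the separated molecules, by 1.4 kcal/mol. Enthalpy is next, with a barrier of 4.9 kcal/mol in enthalpy above the separated molecules at ωB97M-V/def2-TZVP//B3LYP-D3(BJ)/def2-SVP in the gas phase. As a shift in its turn, at B3LYP-D3(BJ)/def2-SVP in the gas phase, enthalpy in place of electronic energy moves the barrier, counted from the separated molecules, by 0.7 kcal/mol: the two values count as about the same. Free energy comes next, and the step shows a barrier of 18.4 kcal/mol in free energy (harmonic, 1 atm) above the separated molecules at ωB97M-V/def2-TZVP//B3LYP-D3(BJ)/def2-SVP in the gas phase. As a shift again, at B3LYP-D3(BJ)/def2-SVP in the gas phase, free energy (harmonic, 1 atm) in place of electronic energy raises the barrier, counted from the separated molecules, by 14.2 kcal/mol. A different treatment of the low modes gives a barrier of 18.7 kcal/mol in free energy (low modes after Grimme, 1 atm) above the separated molecules at ωB97M-V/def2-TZVP//B3LYP-D3(BJ)/def2-SVP in the gas phase.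

The standard state of a free energy for dissolved species refers every species to a fixed concentration, the molar unit, in place of a fixed pressure. Under that standard state the harmonic treatment gives a barrier of 16.5 kcal/mol in free energy (harmonic, 1 M) above the separated molecules at ωB97M-V/def2-TZVP//B3LYP-D3(BJ)/def2-SVP in the gas phase. The low-mode treatment gives a barrier of 16.8 kcal/mol in free energy (low modes after Grimme, 1 M) above the separated molecules at ωB97M-V/def2-TZVP//B3LYP-D3(BJ)/def2-SVP in the gas phase.

From where is the count taken? So far every barrier has started from the separated molecules. The two partners also form a complex, and that minimum at the reactant end of the path is a zero of its own. That zero gives the step a barrier of 8.8 kcal/mol in electronic energy above the complex of the two partners at ωB97M-V/def2-TZVP//B3LYP-D3(BJ)/def2-SVP in the gas phase. That choice of zero also carries a barrier of 10.7 kcal/mol in free energy (low modes after Grimme, 1 M) above the complex of the two partners at ωB97M-V/def2-TZVP//B3LYP-D3(BJ)/def2-SVP in the gas phase. Counted from the complex of the two partners the barrier in electronic energy at B3LYP-D3(BJ)/def2-SVP in the gas phase is 5.6 kcal/mol higher than counted from the separated molecules. One caution: in a basis of this size each partner borrows the other's basis functions once the two are close, which lowers the complex and the transition state by a few kcal/mol against the separated molecules (basis-set superposition).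

Where does the step lead? The path ends with a reaction energy of -44.9 kcal/mol in electronic energy between the minima at the two ends of the path at B3LYP-D3(BJ)/def2-SVP in the gas phase. The step has a reaction energy of -52.7 kcal/mol in electronic energy between the minima at the two ends of the path at ωB97M-V/def2-TZVP//B3LYP-D3(BJ)/def2-SVP in the gas phase.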